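`CC(=O)c1ccc([C:7]#[C:5][CH2:3][O:8][S@@:2](C)=O)cc1`

Five atoms make the ring of the reacting atoms at the saddle point: C3, C5, C7, S2 and O8. The step as drawn: `CC(=O)c1ccc([C:7]#[C:5][CH2:3][O:8][S@@:2](C)=O)cc1>>CC(=O)c1ccc([C:7](=[C:5]=[CH2:3])[S@:2](C)(=O)=[O:8])cc1`. As drawn, from left to right, this step is a [2,3] rearrangement of a propargyl sulfinate to an allenyl sulfone.

The reactant is built on a benzene ring with two substituents para to each other. One is an acetyl group. The other is the alkyne carbon C7, which is triple-bonded to C5. C5 is joined to the methylene carbon C3, and C3 bears O8. O8 is singly bonded to the sulfur S2, and that single bond is the link from the propargyl chain to the sulfinate group. S2 also carries a methyl group and a second oxygen, doubly bonded, and it is drawn as a stereocentre. C7 bears no hydrogen, C5 bears none, and C3 bears two.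

Between the two drawings, one bond forms, C7-S2, and one breaks, C3-O8. C5-C3 rises to a double bond. C7-C5 drops to a double bond. O8-S2 rises to a double bond.

New in the product are the allene and the sulfone. C5 is the central allene carbon, with a double bond to each neighbour, and C3 is now a methylene end. C7 bears the aryl ring and S2. S2 bears two doubly bonded oxygens, O8 being one of them, and the stereocentre of the reactant is gone.

The two barriers are taken from the reactant at its lowest located minimum; one level serves throughout, B3LYP-D3(BJ)/def2-SVP, for geometries and harmonic frequencies too; free energies are for an ideal gas at 1 atm, 298.15 K; in this class one molecule passes through the saddle point. From electronic to Gibbs free energy a barrier adds three changes: zero-point energy, thermal enthalpy, and entropy times minus the temperature. This step's barrier goes from 33.5 kcal/mol in electronic energy to 34.5 kcal/mol in free energy: by +1.0 kcal/mol. Over 30 counted steps of the class: a median correction of +1.6 kcal/mol, 0.0 kcal/mol to +2.3 kcal/mol for four in five; this step's correction lies inside that range. With 1.6 kcal/mol added, the electronic barrier met the barrier in free energy within 1.6 kcal/mol in at least four of five counted steps; the same serves for a further step of the class. 33.5 kcal/mol plus 1.6 kcal/mol makes 35.1 kcal/mol; computed: 34.5 kcal/mol; the gap, 0.6 kcal/mol, lies inside the margin.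

How often such an estimate holds was counted on some computed cases of the class; for further cases it may hold less often.

The def2-SVP basis is too small for the bonds of oxidised sulfur. This step's electronic barrier is better taken from ωB97M-V/def2-TZVP, which on the same geometries gives 27.1 kcal/mol.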